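I look at the drawings first. The 2-pyridyl member is `[CH2:2]=[CH:5][CH2:8][N:3](C)[C:4](=[CH2:1])c1ccccn1` and the ethoxy member is `[CH2:2]=[CH:5][CH2:8][N:3](C)[C:4](=[CH2:1])OCC`. In both, N3 carries a methyl group, an allyl chain running C8, C5, C2, and the carbon C4. C4 is double-bonded to the methylene end C1. C4 is also the one place where the two differ: a 2-pyridyl ring on one, an ethoxy group on the other. The varied group therefore sits directly on a reacting atom.

Now the bonds. C1-C2 forms. N3-C8 breaks. C4-N3 rises to a double bond and C1-C4 drops to a single bond. C8-C5 rises to a double bond and C5-C2 drops to a single bond. The atoms C1, C2, C5, C8, N3 and C4 make a ring of six at the transition state, a chair in both members.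

What would one expect from the structures alone? The forecaster reasoned that a group easing positive charge at C4 would lower the barrier. It reasoned that the ethoxy oxygen would share that charge through a lone pair. It thought the same oxygen would push electron density into the double bond toward C1. The forecaster argued that the 2-pyridyl ring would give C4 no such help. It assumed that the ring's conjugation with the double bond would stabilise the reactant and would be partly lost on the way. The forecaster concluded that the ethoxy member would have the lower barrier, and it guessed a size for the gap.

The level is ωB97M-V/def2-TZVP//B3LYP-D3(BJ)/def2-SVP in the gas phase and the energies are given in electronic energy, unless something else is named; a barrier is counted from the reactant at its lowest located minimum. On the order of the two members: the blind forecast that the ethoxy member would have the lower barrier holds: the barrier in electronic energy above the reactant at its lowest located minimum at ωB97M-V/def2-TZVP//B3LYP-D3(BJ)/def2-SVP in the gas phase for the ethoxy member, 37.3 kcal/mol, is lower than that for the 2-pyridyl member, 38.5 kcal/mol. Now the gap itself: the barrier in electronic energy above the reactant at its lowest located minimum at ωB97M-V/def2-TZVP//B3LYP-D3(BJ)/def2-SVP in the gas phase of the ethoxy member lies 1.2 kcal/mol below that of the 2-pyridyl member. As for its size, the blind forecast of 3.0 kcal/mol for the gap by which the ethoxy member would lie below the other, both barriers taken in electronic energy above the reactant at its lowest located minimum at ωB97M-V/def2-TZVP//B3LYP-D3(BJ)/def2-SVP in the gas phase, came out 1.8 kcal/mol too large, which counts as a hit.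

Next I go to the transition states. C4 is bonded to N3 and to C1. The two bonds to ask about are N3-C8 and C1-C2. The bond orders are of Wiberg's kind, in the IAO basis, at B3LYP-D3(BJ)/def2-SVP. I take the 2-pyridyl member: N3-C8 and C1-C2 are about equally far along at the transition state of the 2-pyridyl member. I put the same question to the ethoxy member: N3-C8 and C1-C2 are about equally far along at the transition state of the ethoxy member. Set side by side, the two members are about the same in the mean share of their change in bond order that the two forming and breaking bonds have made, the share of its change in bond order that C1-C2 has made, the share of its change in bond order that N3-C8 has made and the synchronicity, all at the transition state. I place each saddle point on its path: the transition state is central in both members.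

Where does the step end? In the calculation, the reaction energy in electronic energy between the separate, relaxed molecules of the two sides at ωB97M-V/def2-TZVP//B3LYP-D3(BJ)/def2-SVP in the gas phase for the ethoxy member, -11.4 kcal/mol, is lower than that for the 2-pyridyl member, -6.6 kcal/mol.

I finish with the barriers from the method that made the geometries: the barrier in electronic energy above the reactant at its lowest located minimum at B3LYP-D3(BJ)/def2-SVP in the gas phase for the 2-pyridyl member, 34.1 kcal/mol, and that for the ethoxy member, 33.4 kcal/mol, are about the same.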